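A: Start with the ring of `COC(=O)O[C:10]1=[C:1](C#N)[C:3](=[O:5])[C:7](=[O:8])[O:9]1`. It has five atoms: O9, C10, C1, C3 and C7. C7 bears the oxygen O8 and stands between the ring oxygen O9 and C3. Next door, C3 bears the oxygen O5, and C1 bears the cyano group. C10 bears the carbonate group, whose methyl ester end stays out of the change.

B: Which atoms leave the ring, as drawn?

A: Here is the whole step: `COC(=O)O[C:10]1=[C:1](C#N)[C:3](=[O:5])[C:7](=[O:8])[O:9]1>>COC(=O)O[C:10]([C:1](C#N)=[C:3]=[O:5])=[O:9].[C-:7]#[O+:8]`. As drawn, from left to right, this step is a loss of carbon monoxide from a furan-2,3-dione to an alpha-oxoketene. The bonds O9-C7 and C7-C3 break, both of them at C7. What remains of the ring is the open chain `COC(=O)OC(=O)C(=C=O)C#N`, and C7 departs with O8 as `[C-]#[O+]`.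

B: What else has to change in the drawing?

A: O9-C10 rises to a double bond. C3-C1 rises to a double bond. C1-C10 drops to a single bond. C7-O8 rises to a triple bond.

B: How high is the barrier, then, and how far does the number differ from level to level? Which structures are all those levels applied to?

A: The saddle point and the minima on both sides were optimised at B3LYP-D3(BJ)/def2-SVP, in the gas phase. Every other level is a single point on those geometries. For what comes next, unless something else is named, an energy here is an electronic energy at B3LYP-D3(BJ)/def2-SVP in the gas phase and a barrier is counted from the reactant at its lowest located minimum. The step has an 18.8 kcal/mol barrier at B3LYP-D3(BJ)/def2-SVP in the gas phase, in electronic energy, above the reactant at its lowest located minimum.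

B: And the single point on the same basis set?

A: That one yields a 19.1 kcal/mol barrier at B3LYP/def2-SVP//B3LYP-D3(BJ)/def2-SVP in the gas phase, in electronic energy, above the reactant at its lowest located minimum.

B: Now the other basis set.

A: The step carries a 17.4 kcal/mol barrier at B3LYP-D3(BJ)/6-31G(d)//B3LYP-D3(BJ)/def2-SVP in the gas phase, in electronic energy, above the reactant at its lowest located minimum. Next comes a 19.5 kcal/mol barrier at M06-2X/6-31G(d)//B3LYP-D3(BJ)/def2-SVP in the gas phase, in electronic energy, above the reactant at its lowest located minimum.

B: One level remains.

A: It gives an 18.5 kcal/mol barrier at ωB97X-D/6-311+G(d,p)//B3LYP-D3(BJ)/def2-SVP in the gas phase, in electronic energy, above the reactant at its lowest located minimum.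

B: Now the reaction energies, in the same order.

A: The step opens with a 13.3 kcal/mol reaction energy at B3LYP-D3(BJ)/def2-SVP in the gas phase, in electronic energy, between the separate, relaxed molecules of the two sides. Next comes a 10.3 kcal/mol reaction energy at B3LYP/def2-SVP//B3LYP-D3(BJ)/def2-SVP in the gas phase, in electronic energy, between the separate, relaxed molecules of the two sides. Then stands a 13.2 kcal/mol reaction energy at B3LYP-D3(BJ)/6-31G(d)//B3LYP-D3(BJ)/def2-SVP in the gas phase, in electronic energy, between the separate, relaxed molecules of the two sides. After that comes a 10.3 kcal/mol reaction energy at M06-2X/6-31G(d)//B3LYP-D3(BJ)/def2-SVP in the gas phase, in electronic energy, between the separate, relaxed molecules of the two sides. The series closes with a 6.4 kcal/mol reaction energy at ωB97X-D/6-311+G(d,p)//B3LYP-D3(BJ)/def2-SVP in the gas phase, in electronic energy, between the separate, relaxed molecules of the two sides.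

B: Back to the barrier. What separates each single point from the geometry's own level?

A: In electronic energy in the gas phase, the change from B3LYP-D3(BJ)/def2-SVP to B3LYP/def2-SVP//B3LYP-D3(BJ)/def2-SVP moves the barrier, counted from the reactant at its lowest located minimum, by 0.3 kcal/mol: the two values count as about the same.

B: And the next one?

A: In electronic energy in the gas phase, the change from B3LYP-D3(BJ)/def2-SVP to B3LYP-D3(BJ)/6-31G(d)//B3LYP-D3(BJ)/def2-SVP lowers the barrier, counted from the reactant at its lowest located minimum, by 1.4 kcal/mol.

B: The third?

A: In electronic energy in the gas phase, the change from B3LYP-D3(BJ)/def2-SVP to M06-2X/6-31G(d)//B3LYP-D3(BJ)/def2-SVP moves the barrier, counted from the reactant at its lowest located minimum, by 0.7 kcal/mol: the two values count as about the same.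

B: And the fourth?

A: In electronic energy in the gas phase, the change from B3LYP-D3(BJ)/def2-SVP to ωB97X-D/6-311+G(d,p)//B3LYP-D3(BJ)/def2-SVP moves the barrier, counted from the reactant at its lowest located minimum, by 0.3 kcal/mol: the two values count as about the same.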